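Start with what sits at the reacting atoms in the two molecules as drawn: `O=[C:4]=[CH2:6].CC([Si](C)(C)C)=[C:1]=[O:5]>>C/C([Si](C)(C)C)=[C:1]1\[CH2:6][C:4](=O)[O:5]1`. The step drawn here, read from left to right, is a [2+2] cycloaddition of two ketenes to a 4-alkylidene beta-lactone (the diketene type).

The first molecule, `O=[C:4]=[CH2:6]`, is the parent ketene. C4 carries an oxygen by a double bond and is joined by a second double bond to C6, a methylene end with two hydrogens and no other group. The second molecule, `CC([Si](C)(C)C)=[C:1]=[O:5]`, is a ketene as well. Its central carbon is C1 and its oxygen is O5, and neither of these two atoms carries a substituent. The other neighbour of C1 is a carbon that bears a methyl group and a trimethylsilyl group, a silicon with three methyl groups of its own.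

The two molecules are joined at two places. C6 of the parent ketene bonds to C1 of the silyl ketene, so C6-C1 forms as a new carbon-carbon bond. O5 of the silyl ketene bonds to C4, so C4-O5 forms as a new carbon-oxygen bond. Two bonds form and none breaks. C6-C4 drops to a single bond, and C1-O5 drops to a single bond. The oxygen on C4 keeps its double bond, and so does the carbon with the methyl and trimethylsilyl groups on C1.

What is new in `C/C([Si](C)(C)C)=[C:1]1\[CH2:6][C:4](=O)[O:5]1` is a four-membered ring of C1, C6, C4 and O5. C1 now bears the ring oxygen, the ring methylene and the outer double bond, and C4 is a ring carbonyl carbon.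

The geometries come from B3LYP-D3(BJ)/def2-SVP; the barriers, electronic energies in the gas phase, count from the separated molecules. This step's barrier reads 28.3 kcal/mol at M06-2X/def2-TZVP and 26.9 kcal/mol at ωB97M-V/def2-TZVP, a move by -1.4 kcal/mol. Of its class 266 steps are computed alike: for them that move has a median of -0.9 kcal/mol, and eight of ten lie between -1.8 kcal/mol and -0.3 kcal/mol: this step lies inside that span. Add the class's median to a barrier at M06-2X/def2-TZVP: in eight of ten or more of these steps the sum lay within 0.9 kcal/mol of the barrier at ωB97M-V/def2-TZVP; on a next step of the class allow for as much. On this step itself 28.3 kcal/mol with the median added gives 27.4 kcal/mol, 0.5 kcal/mol from the 26.9 kcal/mol at ωB97M-V/def2-TZVP: within that allowance.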